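Question: for the one-step conversion of `C/[N:8]=[C:7](/C)N[C:5](=O)[OH:6]` into `C[N:8]([OH:6])[C:7]1(C)N[C:5]1=O`, how high is the barrier, how long are C5-C7 and C5-O6 at the transition state, and where along the way does that transition state lie?

The forecaster thought that nothing about this step would be favourable. The drawn structures say what has to happen. C5-C7 forms and closes a ring that holds C5, C7 and the nitrogen between them. C5-O6 breaks, and the hydroxyl oxygen is handed to the imine nitrogen, where O6-N8 forms. C7-N8, drawn double in the reactant, drops to a single bond. The four reacting atoms C5, O6, N8 and C7 make up a ring of four at the transition state.

The forecaster reasoned that closing a small ring would force C7 and C5 into angles that neither atom prefers. It reasoned that the carbon-oxygen bond to be given up should be a strong one, and that its oxygen would have to leave while being caught by a nitrogen that changes hybridization. The forecaster judged the passage of the oxygen from carbon to nitrogen to be geometrically awkward, so it expected a tight arrangement with all three bonds partly made or partly broken. The forecaster concluded that the barrier should be of the kind met in forbidden-type rearrangements. For the geometry, the forecaster expected the new carbon-carbon bond to be only partially made at the saddle point. It expected the carbon-oxygen bond to be strongly stretched there, since a strong bond should break late. With making and breaking pictured as about evenly advanced, the forecaster guessed a central transition state.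

Now the calculation. The saddle point shows lengths of 1.58 Å for C5-C7 and 1.87 Å for O6-N8 and 1.78 Å for C5-O6 at the transition state. For reference, the calculation gives C5-C7 measuring 1.49 Å at the product end of the path and C5-O6 measuring 1.35 Å at the reactant end of the path. A word on terms: by bond order is meant the Wiberg bond order in the IAO basis, by charge the IAO charge. On that scale, C5-C7 has covered 74% of the way to its product bond order at the transition state, while C5-O6 has covered 55% of the way to its product bond order. For the third bond, O6-N8 has covered 53% of the way to its product bond order. Over the whole set, on average the three forming and breaking bonds stand at 61% of their change in bond order.

The energies need a convention: unless something else is named, an energy here is an electronic energy at B3LYP-D3(BJ)/def2-SVP in the gas phase, and a barrier is counted from the minimum at the reactant end of the path. The calculation gives a barrier of 124.5 kcal/mol in electronic energy above the minimum at the reactant end of the path at B3LYP-D3(BJ)/def2-SVP in the gas phase. It also gives a reaction energy of 82.5 kcal/mol in electronic energy between the minima at the two ends of the path at B3LYP-D3(BJ)/def2-SVP in the gas phase.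

The verdicts go item by item. On the height of the climb, the blind forecast of 68.0 kcal/mol for the barrier in electronic energy above the minimum at the reactant end of the path at B3LYP-D3(BJ)/def2-SVP in the gas phase came out 56.5 kcal/mol too low. On the ring-closing bond, the blind forecast of 2.05 Å for C5-C7 at the transition state came out 0.47 Å too long. On the bond to the departing oxygen, the forecast of 1.95 Å for C5-O6 came out 0.17 Å too long. On the place of the saddle point along the way, the blind forecast that the transition state would be central does not hold: this is a late transition state.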